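`O=[N+]([O-])c1ccc([C:3]#[N+:7][O-:4])cc1.C[C:5]#[CH:1]>>C[c:5]1[o:4][n:7][c:3](-c2ccc([N+](=O)[O-])cc2)[cH:1]1`

`Fc1ccc([C:3]#[N+:7][O-:4])cc1.C[C:5]#[CH:1]>>C[c:5]1[o:4][n:7][c:3](-c2ccc(F)cc2)[cH:1]1`

The pair shown is made of two reactions of a single class: each time, from left to right as drawn, a 1,3-dipolar cycloaddition of a nitrile oxide to an alkyne.

The single change between the two structures is one substituent on the aryl ring: a nitro group in the 4-nitrophenyl member, a fluorine atom in the 4-fluorophenyl member. On the left-hand side of each reaction stand two molecules: the aryl nitrile oxide, with its chain of C3, N7 and O4, and propyne, with a methyl group on C5 and a hydrogen on C1. On the right-hand side stands one molecule, an isoxazole: a five-membered ring that runs C3, N7, O4, C5, C1 and back to C3, with the aryl group on C3 and the methyl group on C5.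

The right-hand side has two bonds that the left-hand side lacks: C3-C1 and O4-C5. The triple bonds C3-N7 and C1-C5 of the left-hand side are gone, though each of these atom pairs is still bonded in the ring. The formal plus charge on N7 and the formal minus charge on O4 are gone as well.

On both sides, the aryl group is bonded to C3, an atom whose bonds change. The ring carbon that carries C3 or is bonded to it is therefore next to such an atom. The nitro group or the fluorine atom sits further off, on the ring carbon para to that one.

Neither the kind of energy nor the medium changes: each number is an electronic reaction energy in the gas phase; a difference of 1.0 kcal/mol or less is too close to call; above that, the lower reaction energy is the more negative or less positive one; the same structures, those optimised at B3LYP-D3(BJ)/def2-SVP, are used at both levels; either member's reaction energy is a difference between the separate, relaxed molecules of the two sides: right-hand side less left-hand side.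

At B3LYP-D3(BJ)/def2-SVP, -83.0 kcal/mol is computed as the reaction energy of the 4-nitrophenyl member, -82.0 kcal/mol as that of the 4-fluorophenyl member; the two differ by 1.0 kcal/mol: too close to call.

The 4-nitrophenyl member's reaction energy at ωB97M-V/def2-TZVP amounts to -87.1 kcal/mol, the 4-fluorophenyl member's to -85.7 kcal/mol; the 4-nitrophenyl member's reaction energy is the lower of the two, by 1.4 kcal/mol.

The difference, the 4-fluorophenyl member's reaction energy less the 4-nitrophenyl member's, is itself a reaction energy: that of a formal exchange, the 4-fluorophenyl member's reaction run forwards and the 4-nitrophenyl member's run backwards.

On going from B3LYP-D3(BJ)/def2-SVP to ωB97M-V/def2-TZVP the reaction energy of the 4-nitrophenyl member shifts by -4.1 kcal/mol, the one of the 4-fluorophenyl member by -3.7 kcal/mol: the difference goes from +1.0 kcal/mol to +1.4 kcal/mol, a change of 0.4 kcal/mol.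

The count for this class covers 245 pairs built from 172 reactions: one reaction energy shifts by 3.2 kcal/mol and a pair's difference by 0.5 kcal/mol (median sizes); in eight pairs out of ten the difference changes by 1.1 kcal/mol at most; of 156 pairs with a lower member at B3LYP-D3(BJ)/def2-SVP, that member is still the lower at ωB97M-V/def2-TZVP in 135, the other one in none, and the call is too close in 21; this pair is one of the pairs counted for the class.

For a pair of the class that was not counted, no correction is applied: the difference at B3LYP-D3(BJ)/def2-SVP is taken over at ωB97M-V/def2-TZVP, and eight times out of ten that misses by 1.1 kcal/mol or less; of the 156 ranked pairs the ranking survives in 135; one reaction energy alone shifts by 3.2 kcal/mol in the median, at least double the 0.5 kcal/mol of a difference; whether either level is right in itself, these counts do not say.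

This pair: a change of 0.4 kcal/mol in the difference, within the 1.1 kcal/mol that covers eight pairs in ten; no ranking can be given at B3LYP-D3(BJ)/def2-SVP; at ωB97M-V/def2-TZVP the 4-nitrophenyl member is the lower.

How often such an estimate holds was counted on some computed cases of the class; for further cases it may hold less often.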